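What happens between the substrate and the pyranone proline enamine, and which bonds change?

Let us begin with the drawing: `c12[nH]cc([CH:5]=[O:9])c1c(/C=C/C(=C/Cl)C)ccc2.[CH:3]1COCC[C:2]=1[N:1]1CCC[C@H]1[C:8]([OH:11])=O>>c1c2[nH]cc(c2c(cc1)/C=C/C(C)=C/Cl)[C@H:5]([OH:9])[C@H:3]1COCC/[C:2]1=[N+:1]1/[C@H]([C:8](=O)[O-:11])CCC1`

On the left, C5 is the aldehyde carbon, double-bonded to O9 and attached to the indole. The partner holds a six-membered ring with one ring oxygen and a five-membered ring with one nitrogen. C2 and C3 are the double-bonded pair in the oxygen ring, and C2 bears N1. On the carbon next to N1 stands the carboxylic acid group, with C8 as its carbon and H11 on O11.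

What happens here is an addition of a proline enamine to an aldehyde.

Now compare the two sides. On the right, C5 is bonded to C3 and O9 bears the former H11, while O11 has lost H11. So C5-C3 forms, O9-H11 forms and H11-O11 breaks: two bonds form and one breaks. As drawn, C2-C3 falls to a single bond, N1-C2 turns into a double bond and C5-O9 turns into a single bond. The product carries a formal positive charge on N1 and a formal negative charge on O11.

Two questions are open. How far apart are C5 and C3 at the transition state, and where does H11 stand between O11 and O9? The saddle point has 2.16 Å for C5-C3 and 1.09 Å for O9-H11 and 1.35 Å for H11-O11 at the transition state. Beside these stand C5-C3 at 1.58 Å at the product end of the path and H11-O11 at 0.98 Å at the reactant end of the path.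

How much bonding do these distances carry? Here, Wiberg bond orders were taken from GFN2-xTB. The transition state shows a bond order of 0.36 for C5-C3 in the transition structure, with a bond order of 0.58 for O9-H11 and a bond order of 0.25 for H11-O11.

And the neighbouring bonds? Around C2, the same structure has a bond order of 1.36 for C2-C3 and a bond order of 1.38 for N1-C2. At the two oxygens, it has a bond order of 1.30 for C5-O9 and a bond order of 1.37 for O11-C8.

That leaves the energies: how large is the barrier, and where does the step finish?

The origin of both geometries and energies is the neural network potential OrbMol v2. The zero is the partners' complex, in gas-phase electronic energy, unless noted.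

The calculation finds a 20.0 kcal/mol barrier. For the whole step there is a 3.7 kcal/mol reaction energy from one end of the path to the other. The path was traced from a single initial conformer. The potential aims to copy ωB97M-V/def2-TZVPD. To match DFT on similar steps, the energy of the saddle point was lowered by three tenths of a kcal/mol.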